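We have on the board a five-membered carbon ring that carries an exocyclic methylene group, a ketone, and next to the ketone a carbon bearing both a hydroxyl and an amino group. The product is an open chain with an enamine end and an enol end. Here is the step: `C=[C:3]1CC(=O)[C:4](O)([NH2:7])[CH2:5]1>>C=[C:3](CC(=O)[C:4](O)=[CH2:5])[NH2:7]`. C3-N7 forms, while C3-C5 and C4-N7 break.

Atom by atom, the IAO charge, at B3LYP-D3(BJ)/def2-SVP, in e at the reactant end of the path, then at the transition state, then at the product end: C3 0.03, 0.14, 0.14; C5 -0.26, -0.46, -0.33; C4 0.27, 0.27, 0.17; N7 -0.55, -0.26, -0.49.

N7 is the nitrogen of the amino group, and C5 is the ring methylene carbon between the carbinol carbon and the alkene carbon; at the transition state N7 is more positive than at the reactant end of the path, by 0.29 e, and than at the product end, by 0.23 e; at the transition state C5 is more negative than at the reactant end of the path, by 0.20 e, and than at the product end, by 0.13 e.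

The Wiberg bond orders (IAO basis, at B3LYP-D3(BJ)/def2-SVP) of the bonds that change, again at the reactant end of the path, the transition state and the product end: C3-N7 0.00, 0.76, 1.16; C3-C5 1.00, 0.52, 0.00; C4-N7 1.00, 0.84, 0.00; C4-C5 0.97, 1.01, 1.73.

The amino nitrogen sits on C4 in the ring and on C3 in the chain, and the calculation finds that of the bonds that form or break, C3-N7, which forms, has come furthest at the transition state, 65% of its change in bond order, and C4-N7, which breaks, least, 17%.

The synchronicity at the transition state is 0.69: it is counted only over the bonds that form or break (C3-N7, C3-C5 and C4-N7), not over those that only change their order, and 1 would mean that all of them have gone through the same share of their change in bond order.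

C3-C5 makes up 74% of the stretching of the three forming and breaking bonds in the transition state's imaginary mode (433i cm-1): the largest share.

Two of the changing bonds end at N7 and two at C5, the four reacting atoms making a ring of four atoms at the transition state. The Wiberg orders of an atom's own changing bonds, summed at the reactant end of the path, then at the transition state, then at the product end: N7 (C3-N7 and C4-N7): 1.00, 1.60, 1.16, with its highest value at the transition state; C5 (C3-C5 and C4-C5): 1.97, 1.53, 1.73, with its lowest value at the transition state.

Highest at the transition state, by 0.10 or more against both ends, in 97, neither highest nor lowest by that much in 2, lowest in 1: that is how the sum of the orders of an atom's changing bonds stands in every 100 labelled nitrogen and oxygen atoms, in the steps computed for this set as this one was, that have two or more such bonds and are more positive at the transition state than at either end of the path; N7 is among the 97 with the highest sum at the transition state.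

For this migration of the amino group with opening of the carbon ring we get, from the computed path, a barrier of 87.9 kcal/mol in electronic energy above the minimum at the reactant end of the path at ωB97M-V/def2-TZVP//B3LYP-D3(BJ)/def2-SVP in the gas phase.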